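What exactly do we mean by "the barrier" of this step?

Let us start with the drawing: `COC(=O)c1ccc[c:8]([N:2]=[N+:4]=[N-:5])[n:6]1>>COC(=O)c1ccc[c:8]2[n:2][n:4][n:5][n:6]12`. On the left, the azide chain hangs on C8 of a pyridine ring. N2 is bonded to C8, N4 stands in the middle of the chain and N5 is its end. Ring nitrogen N6 lies next to C8, and the ester group stands on the other carbon next to N6. On the right, a five-membered ring is fused to the six-membered ring. The one new bond is N6-N5.

As drawn, from left to right, this step is an azide-tetrazole ring closure.

The forecaster reasoned that the ester group would make N6 a poorer donor. It also expected the azide to start out turned away from N6, at a small conformational cost. The forecaster thought that both effects should show in the barrier. The forecaster argued that the ester group would dislike the electron-poor bridgehead N6 of the product. It assumed that the gas phase would give the polar ring form no help. It concluded that the open azide should stay marginally preferred.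

Let us fix the convention first: what follows is electronic energy at ωB97M-V/def2-TZVP on geometries from B3LYP-D3(BJ)/def2-SVP in the gas phase wherever nothing else is named, with each barrier counted from the reactant at its lowest located minimum. For the saddle point between these structures, the calculation arrives at a 20.3 kcal/mol barrier in electronic energy above the reactant at its lowest located minimum at ωB97M-V/def2-TZVP//B3LYP-D3(BJ)/def2-SVP in the gas phase. The blind forecast of 22.0 kcal/mol for the barrier in electronic energy above the reactant at its lowest located minimum at ωB97M-V/def2-TZVP//B3LYP-D3(BJ)/def2-SVP in the gas phase lies 1.7 kcal/mol over the calculated value and counts as a hit.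

Now we change the kind of energy. Next comes a 19.7 kcal/mol barrier in electronic energy with zero-point energy above the reactant at its lowest located minimum at ωB97M-V/def2-TZVP//B3LYP-D3(BJ)/def2-SVP in the gas phase. Enthalpy is the following term, with a 19.1 kcal/mol barrier in enthalpy above the reactant at its lowest located minimum at ωB97M-V/def2-TZVP//B3LYP-D3(BJ)/def2-SVP in the gas phase. Going from electronic energy to enthalpy at B3LYP-D3(BJ)/def2-SVP in the gas phase lowers the barrier, counted from the reactant at its lowest located minimum, by 1.1 kcal/mol.

The free energy of activation is the difference in free energy between the saddle point and the reactant, the quantity that enters the rate constant. With every mode harmonic, the step has a 20.6 kcal/mol barrier in free energy (harmonic, 1 atm) above the reactant at its lowest located minimum at ωB97M-V/def2-TZVP//B3LYP-D3(BJ)/def2-SVP in the gas phase. The other standard state carries a 20.6 kcal/mol barrier in free energy (harmonic, 1 M) above the reactant at its lowest located minimum at ωB97M-V/def2-TZVP//B3LYP-D3(BJ)/def2-SVP in the gas phase. Treating the low modes separately yields a 20.4 kcal/mol barrier in free energy (low modes after Grimme, 1 atm) above the reactant at its lowest located minimum at ωB97M-V/def2-TZVP//B3LYP-D3(BJ)/def2-SVP in the gas phase. Its partner for the other standard state is a 20.4 kcal/mol barrier in free energy (low modes after Grimme, 1 M) above the reactant at its lowest located minimum at ωB97M-V/def2-TZVP//B3LYP-D3(BJ)/def2-SVP in the gas phase.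

Now keep the geometries and change the method. The barrier in electronic energy above the reactant at its lowest located minimum in the gas phase, always with the saddle point and the minima on both sides as optimised at B3LYP-D3(BJ)/def2-SVP, comes to 20.9 kcal/mol at B3LYP-D3(BJ)/def2-SVP, 17.9 kcal/mol at B3LYP-D3(BJ)/6-31G(d), 21.3 kcal/mol at ωB97X-D/6-311+G(d,p) and 20.3 kcal/mol at ωB97M-V/def2-TZVP. Taken against the geometry's own level, going from B3LYP-D3(BJ)/def2-SVP to B3LYP-D3(BJ)/6-31G(d)//B3LYP-D3(BJ)/def2-SVP, in electronic energy in the gas phase, lowers the barrier, counted from the reactant at its lowest located minimum, by 3.0 kcal/mol. Likewise, going from B3LYP-D3(BJ)/def2-SVP to ωB97X-D/6-311+G(d,p)//B3LYP-D3(BJ)/def2-SVP, in electronic energy in the gas phase, moves the barrier, counted from the reactant at its lowest located minimum, by 0.4 kcal/mol, which counts as about the same.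

Solvent comes last. For toluene, going from the gas phase to a conductor-like polarizable continuum model of toluene at B3LYP-D3(BJ)/def2-SVP, in electronic energy, moves the barrier, counted from the reactant at its lowest located minimum, by 0.5 kcal/mol, which counts as about the same, and going from the gas phase to the SMD (solvation model based on density) continuum model of toluene at B3LYP-D3(BJ)/def2-SVP, in electronic energy, lowers the barrier, counted from the reactant at its lowest located minimum, by 1.3 kcal/mol. For acetonitrile, going from the gas phase to a conductor-like polarizable continuum model of acetonitrile at B3LYP-D3(BJ)/def2-SVP, in electronic energy, moves the barrier, counted from the reactant at its lowest located minimum, by 1.0 kcal/mol, which counts as about the same, and going from the gas phase to the SMD (solvation model based on density) continuum model of acetonitrile at B3LYP-D3(BJ)/def2-SVP, in electronic energy, lowers the barrier, counted from the reactant at its lowest located minimum, by 2.0 kcal/mol.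

Where does the step lead? The path ends with a reaction energy in electronic energy between the minima at the two ends of the path at ωB97M-V/def2-TZVP//B3LYP-D3(BJ)/def2-SVP in the gas phase that comes to -0.2 kcal/mol. The geometry's own level shows a reaction energy in electronic energy between the minima at the two ends of the path at B3LYP-D3(BJ)/def2-SVP in the gas phase that comes to 4.6 kcal/mol. The two molecules show a reaction energy in electronic energy between the separate, relaxed molecules of the two sides at ωB97M-V/def2-TZVP//B3LYP-D3(BJ)/def2-SVP in the gas phase that comes to -0.2 kcal/mol. The blind forecast of 1.0 kcal/mol for the reaction energy in electronic energy between the separate, relaxed molecules of the two sides at ωB97M-V/def2-TZVP//B3LYP-D3(BJ)/def2-SVP in the gas phase lies 1.2 kcal/mol over the calculated value and counts as a hit.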